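`FC(F)(F)[C:5]#[N+:7][O-:9].[CH2:8]=[S:6]>>FC(F)(F)[C:5]1=[N:7][O:9][CH2:8][S:6]1`

`C=C[C:5]#[N+:7][O-:9].[CH2:8]=[S:6]>>C=C[C:5]1=[N:7][O:9][CH2:8][S:6]1`

Taken from left to right as drawn, the one reaction is a 1,3-dipolar cycloaddition of a nitrile oxide to a thiocarbonyl group and so is the other.

Both members have the same partner on the left-hand side, C8 double-bonded to S6, and beside it the same chain of C5, N7 and O9, with a triple bond C5-N7, a positive formal charge on N7 and a negative one on O9. On the right-hand side of each stands a single five-membered ring of C5, N7, O9, C8 and S6, with no formal charges. Two bonds are new there: C5-S6 and O9-C8. The triple bond C5-N7 is gone, replaced by a double bond, and S6-C8 drops to a single bond. The one group changed is the substituent on C5: a trifluoromethyl group in the trifluoromethyl member, a vinyl group in the vinyl member. On both sides of each reaction this group sits directly on C5, an atom whose bonds change.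

One definition serves both members: right-hand side less left-hand side, taken between the separate, relaxed molecules of the two sides; the same structures, those optimised in the gas phase, are used in both media; which member has the lower, that is the more negative, reaction energy is said only for differences above 1.0 kcal/mol; neither the kind of energy nor the level changes: each number is an electronic reaction energy at B3LYP-D3(BJ)/def2-SVP. For the reaction energy in the gas phase the calculation returns -46.1 kcal/mol for the trifluoromethyl member and -43.7 kcal/mol for the vinyl member: a difference of 2.4 kcal/mol, and the trifluoromethyl member lies lower. In a conductor-like polarizable continuum model of acetonitrile, -46.5 kcal/mol is computed as the reaction energy of the trifluoromethyl member, -42.9 kcal/mol as that of the vinyl member; the trifluoromethyl member's reaction energy is the lower of the two, by 3.6 kcal/mol. The vinyl member's reaction energy less the trifluoromethyl member's equals the energy of an exchange on paper, in which the vinyl member's reaction runs forwards and the trifluoromethyl member's backwards. The step from the gas phase to the conductor-like model of acetonitrile changes the reaction energy of the trifluoromethyl member by -0.4 kcal/mol and that of the vinyl member by +0.8 kcal/mol; with its sign, the difference is +2.4 kcal/mol before and +3.6 kcal/mol after the change, 1.2 kcal/mol apart. From 59 reactions of this class 83 pairs were formed and counted: by size, reaction energies shift by 2.1 kcal/mol in the median and differences change by 0.2 kcal/mol; eight in ten differences change by no more than 0.9 kcal/mol; of 55 pairs with a lower member in the gas phase, that member is still the lower in the conductor-like model of acetonitrile in 53, the other one in none, and the call is too close in 2; this pair is part of that count. For one more pair from the class, the difference in the conductor-like model of acetonitrile can be put equal to the one in the gas phase, a rule that is off by 0.9 kcal/mol or less eight times out of ten; of the 55 ranked pairs the ranking survives in 53; single reaction energies are shifted at least twice as much, 2.1 kcal/mol against 0.2 kcal/mol in the median; what is measured is the change of medium, not the error of the continuum model. Carried over unchanged, this pair's difference would be off by 1.2 kcal/mol, outside the 0.9 kcal/mol allowed; and the trifluoromethyl member keeps the lower reaction energy from the gas phase to the conductor-like model of acetonitrile.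

How often such an estimate holds was counted on some computed cases of the class; for further cases it may hold less often.

The gas-phase reaction energies are better taken from ωB97M-V/def2-TZVP, which on the same geometries gives -54.5 kcal/mol for the trifluoromethyl member and -51.1 kcal/mol for the vinyl member.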